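Could you walk me through this step, `F/C=C/[CH:3]=[CH:7]\[CH:9]=[C:8](\C(F)(F)F)[CH3:5]>>F/C=C/[CH2:3]/[CH:7]=[CH:9]\[C:8](C(F)(F)F)=[CH2:5]`, and tell me which bonds change, how high the climb is and what the transition state looks like?

On seeing the structures, the forecaster reasoned that the substituents would matter mainly through the energy balance of the step. Before following that thought, let us read the drawing together, atom by atom. As drawn, from left to right, this step is a [1,5]-sigmatropic hydrogen shift.

The hydrogen H5 starts on C5, the methyl carbon attached to C8, and it ends on C3, at the other end of the chain C5, C8, C9, C7, C3. So the H5-C5 bond breaks and the H5-C3 bond forms. Along the chain, C5-C8 rises to a double bond and C9-C7 rises to a double bond, while C8-C9 drops to a single bond and C7-C3 drops to a single bond. The trifluoromethyl group stands on C8 on both sides of the arrow, and the fluorine stands at the end of the chain beyond C3. In the reactant, three double bonds alternate with single bonds from that fluorinated end to C8. In the product, C3 carries only single bonds, and it separates the fluorinated double bond from a pair of double bonds, C7 to C9 and C8 to C5.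

The forecaster reasoned that cutting the conjugation at C3 would leave the product less stabilized than the reactant. It reasoned that the step should therefore be endothermic. The forecaster concluded that this imbalance should push the transition state past the midpoint and that its geometry would resemble the product. The forecaster expected the forming H5-C3 bond to be somewhat shorter than the breaking H5-C5 bond at that point. The forecaster reasoned that the endothermicity should nudge the barrier of an open chain upward a little.

Now we turn to the calculation, and we take one question at a time. Energies are given in enthalpy at ωB97M-V/def2-TZVP//B3LYP-D3(BJ)/def2-SVP in the gas phase, unless something else is named, and a barrier is counted from the reactant at its lowest located minimum. The first question is the height of the climb. The calculation arrives at a barrier of 41.6 kcal/mol in enthalpy above the reactant at its lowest located minimum at ωB97M-V/def2-TZVP//B3LYP-D3(BJ)/def2-SVP in the gas phase. The blind forecast of 37.0 kcal/mol for the barrier in enthalpy above the reactant at its lowest located minimum at ωB97M-V/def2-TZVP//B3LYP-D3(BJ)/def2-SVP in the gas phase lies 4.6 kcal/mol under the calculated value. For the step as a whole, the computed balance is a reaction energy in enthalpy between the separate, relaxed molecules of the two sides at ωB97M-V/def2-TZVP//B3LYP-D3(BJ)/def2-SVP in the gas phase that comes to 8.2 kcal/mol.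

The second question is where the hydrogen stands at the top of the climb. On the side it leaves, the calculation shows H5-C5 at 1.10 Å at the reactant end of the path and then H5-C5 at 1.43 Å at the transition state. The forecast of 1.47 Å for H5-C5 is 0.04 Å longer than the calculated value and counts as a hit. On the side it reaches, the optimised structure has H5-C3 at 1.45 Å. The forecast of 1.40 Å for H5-C3 is 0.05 Å shorter than the calculated value and counts as a hit. H5-C3 at the transition state, 1.45 Å, and H5-C5, 1.43 Å, are about the same. Once the shift is complete, the structure has H5-C3 at 1.10 Å at the product end of the path.

The last question needs a measure of bonding. By bond order is meant the Wiberg bond order in the IAO basis, by charge the IAO charge, at B3LYP-D3(BJ)/def2-SVP. The moving hydrogen is shared between its two carbons, with an H5-C3 bond order of 0.44 at the transition state and an H5-C5 bond order of 0.46. Along the chain come a C5-C8 bond order of 1.39 and a C9-C7 bond order of 1.54. Beside them stand a C8-C9 bond order of 1.35 and a C7-C3 bond order of 1.29. The same structure has a synchronicity of 0.96 at the transition state. Along the path the bonds change in one stage, and along the path H5-C5 and H5-C3 change together. Measured against the two ends of the path, H5-C3 stands at 48% of its change in bond order at the transition state, and H5-C5 stands at 52% of its change in bond order. The two forming and breaking bonds have made 50% of their change in bond order on average. As for the look of the saddle point, the blind forecast that the transition state would be late does not hold: the saddle point is central.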